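The question set is how `Fc1ccccc1C#[N+][S-]` and `C=COC` join into a five-membered ring when two orientations are open.

Which carbon of the alkene ends up bonded to sulfur, the one that carries the methoxy group or the methylene end?

Start from the atoms. In `Fc1ccccc1[C:8]#[N+:4][S-:9]` the fluorophenyl ring stands on C8, C8 is triply bonded to N4, which carries the positive charge, and S9 at the end of the chain carries the negative charge. In `CO[CH:5]=[CH2:6]` C5 bears the methoxy group and C6 is the methylene end of the double bond. The ends of the three-atom chain are C8 and S9, and each alkene carbon must bond to one of them.

That gives the fork. On the substituted carbon at sulfur path, `Fc1ccccc1[C:8]#[N+:4][S-:9].CO[CH:5]=[CH2:6]>>CO[C@@H:5]1[S:9][N:4]=[C:8](c2ccccc2F)[CH2:6]1`, C8-C6 forms and S9-C5 forms, and the methoxy-bearing carbon is bonded to sulfur in `CO[C@H]1CC(c2ccccc2F)=NS1`. On the substituted carbon at carbon path, `Fc1ccccc1[C:8]#[N+:4][S-:9].CO[CH:5]=[CH2:6]>>CO[C@@H:5]1[C:8](c2ccccc2F)=[N:4][S:9][CH2:6]1`, the pairing is swapped: C8-C5 forms and S9-C6 forms, and the methoxy-bearing carbon is bonded to C8 in `CO[C@H:5]1[CH2:6][S:9][N:4]=[C:8]1c1ccccc1F`. Both products hold the same ring atoms, C5, C6, C8, N4 and S9, in a different order. On both paths the drawn triple bond C8-N4 drops to a double bond and the alkene bond between C5 and C6 drops to a single bond.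

Throughout, by bond order is meant the Wiberg bond order in the IAO basis, at B3LYP-D3(BJ)/def2-SVP. Three things are open. How far have the new bonds come at each transition state? How high is each barrier? Which path does the calculation favour, and by what gap?

Take the substituted carbon at sulfur path. Its saddle point has C8-C6 at 2.21 Å and S9-C5 at 2.97 Å at the transition state of the substituted carbon at sulfur path. How far has each of these bonds come? C8-C6 has made 31% of its change in bond order, and S9-C5 has made 19% of its change in bond order.

The substituted carbon at carbon path brings the other pairing of atoms. Its saddle point has C8-C5 at 2.19 Å and S9-C6 at 2.64 Å at the transition state of the substituted carbon at carbon path. And the progress of these two bonds? C8-C5 has made 34% of its change in bond order, and S9-C6 has made 32% of its change in bond order. On the position of the two saddle points along their paths, the transition state is early in both paths.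

Now the heights. Barriers are counted from the separated molecules; unless something else is named they are given in electronic energy, in the gas phase, at ωB97M-V/def2-TZVP//B3LYP-D3(BJ)/def2-SVP. In the calculation, from the substituted carbon at sulfur path to the substituted carbon at carbon path the barrier in electronic energy above the separated molecules at ωB97M-V/def2-TZVP//B3LYP-D3(BJ)/def2-SVP in the gas phase goes up by 3.5 kcal/mol, from 9.5 kcal/mol to 13.0 kcal/mol. That gap gives the answer to the opening question: the substituted carbon at sulfur path is favoured over the substituted carbon at carbon path, of the paths computed.

What of the two rings formed, which are isomers of each other? The reaction energy in electronic energy between the separate, relaxed molecules of the two sides at ωB97M-V/def2-TZVP//B3LYP-D3(BJ)/def2-SVP in the gas phase on the substituted carbon at sulfur path, -51.3 kcal/mol, is lower than that on the substituted carbon at carbon path, -46.9 kcal/mol.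

One comparison of the two saddle points remains: the barrier in electronic energy above the separated molecules at B3LYP-D3(BJ)/def2-SVP in the gas phase on the substituted carbon at carbon path, 8.3 kcal/mol, is higher than that on the substituted carbon at sulfur path, 4.4 kcal/mol.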